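In `Fc1cccc(/[CH:5]=[CH:9]/[CH2:1][O:6][C:3]#[N:4])c1` the cyanate group hangs on the methylene carbon C1 through O6, and C1 is joined to the alkene carbon C9. The other alkene carbon, C5, carries the ring with the fluorine in the meta position. In `Fc1cccc([C@@H:5]([N:4]=[C:3]=[O:6])[CH:9]=[CH2:1])c1` that ring-bearing carbon has become a stereocentre with the isocyanate group attached through N4, and beside it stands a vinyl group. Reading one drawing against the other, N4-C5 forms and O6-C1 breaks. C9-C5 drops to a single bond and C1-C9 rises to a double bond, while C3-N4 drops from a triple to a double bond and C3-O6 rises to a double bond. The reacting atoms form a ring of six atoms at the transition state.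

From the structures alone, the forecaster reasoned that the driving force should come from exchanging the cyanate linkage for the cumulated isocyanate. It thought that the new bond from nitrogen to carbon would be stronger than the carbon-oxygen bond given up. The forecaster argued that moving the alkene out of conjugation with the ring would take back some of this gain, but it expected the change of bond types to outweigh that cost. For the barrier, the forecaster reasoned that a small, flexible cyanate and a weak breaking bond should make the shift easy. It thought that the aryl group would stabilise some positive character at its carbon, while the fluorine was expected to be nearly neutral in effect.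

The convention for what comes next: unless something else is named, an energy here is an electronic energy at ωB97M-V/def2-TZVP on geometries from B3LYP-D3(BJ)/def2-SVP in the gas phase, and a barrier is counted from the reactant at its lowest located minimum. For the saddle point the calculation finds a barrier of 18.4 kcal/mol in electronic energy above the reactant at its lowest located minimum at ωB97M-V/def2-TZVP//B3LYP-D3(BJ)/def2-SVP in the gas phase. The blind forecast of 24.0 kcal/mol for the barrier in electronic energy above the reactant at its lowest located minimum at ωB97M-V/def2-TZVP//B3LYP-D3(BJ)/def2-SVP in the gas phase was 5.6 kcal/mol too high. Across the step it gives a reaction energy of -23.8 kcal/mol in electronic energy between the separate, relaxed molecules of the two sides at ωB97M-V/def2-TZVP//B3LYP-D3(BJ)/def2-SVP in the gas phase. On the energy of reaction, the blind forecast of -21.0 kcal/mol for the reaction energy in electronic energy between the separate, relaxed molecules of the two sides at ωB97M-V/def2-TZVP//B3LYP-D3(BJ)/def2-SVP in the gas phase was 2.8 kcal/mol too high.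

The same saddle point carries other values once the level is varied: keeping the structures of the saddle point and of the minima on both sides as B3LYP-D3(BJ)/def2-SVP gave them, the barrier in electronic energy above the reactant at its lowest located minimum in the gas phase is 13.4 kcal/mol at B3LYP-D3(BJ)/def2-SVP, 22.7 kcal/mol at M06-2X/6-31G(d), 21.1 kcal/mol at M06-2X/def2-TZVP, 15.0 kcal/mol at PBE0-D3(BJ)/def2-TZVP and 18.4 kcal/mol at ωB97M-V/def2-TZVP. Against the level of the geometry itself, going from B3LYP-D3(BJ)/def2-SVP to PBE0-D3(BJ)/def2-TZVP//B3LYP-D3(BJ)/def2-SVP, in electronic energy in the gas phase, raises the barrier, counted from the reactant at its lowest located minimum, by 1.6 kcal/mol. With another functional in a basis of the same size, going from B3LYP-D3(BJ)/def2-SVP to M06-2X/def2-TZVP//B3LYP-D3(BJ)/def2-SVP, in electronic energy in the gas phase, raises the barrier, counted from the reactant at its lowest located minimum, by 7.7 kcal/mol. In the remaining case, going from B3LYP-D3(BJ)/def2-SVP to M06-2X/6-31G(d)//B3LYP-D3(BJ)/def2-SVP, in electronic energy in the gas phase, raises the barrier, counted from the reactant at its lowest located minimum, by 9.3 kcal/mol.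

The medium comes last. Going from the gas phase to a conductor-like polarizable continuum model of toluene at B3LYP-D3(BJ)/def2-SVP, in electronic energy, moves the barrier, counted from the reactant at its lowest located minimum, by 0.9 kcal/mol, which counts as about the same. Going from the gas phase to the SMD (solvation model based on density) continuum model of toluene at B3LYP-D3(BJ)/def2-SVP, in electronic energy, moves the barrier, counted from the reactant at its lowest located minimum, by 0.9 kcal/mol, which counts as about the same. For the second solvent, going from the gas phase to a conductor-like polarizable continuum model of acetonitrile at B3LYP-D3(BJ)/def2-SVP, in electronic energy, lowers the barrier, counted from the reactant at its lowest located minimum, by 1.8 kcal/mol. With the density-based model, going from the gas phase to the SMD (solvation model based on density) continuum model of acetonitrile at B3LYP-D3(BJ)/def2-SVP, in electronic energy, lowers the barrier, counted from the reactant at its lowest located minimum, by 2.1 kcal/mol.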